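Look at the drawing with me: `COC(=O)CC[N+:4]([B-:9](F)(F)[CH2:8][CH:2]=[CH2:3])=[CH2:6]>>COC(=O)CC[N:4]([B:9](F)F)[CH2:6][CH2:3][CH:2]=[CH2:8]`. What sits on the reacting atoms? B9 carries two fluorines and the allyl group, attached through C8, and B9 is bonded to N4. Formally B9 is negative and N4 is positive. N4 also carries a chain ending in a methyl ester group, and it is double-bonded to C6, a methylene end. At the other end of the allyl group stands C3, a methylene end double-bonded to C2.

Now read across the arrow. C3-C6 forms and C8-B9 breaks. C2-C8 rises to a double bond, C3-C2 drops to a single bond, and N4-C6 drops to a single bond. As drawn, from left to right, this step is a transfer of the allyl group from boron to the imine carbon within the adduct of an allylborane with an imine, over a ring of six, giving an aminoborane. The ring of the saddle point holds C3, C2, C8, B9, N4 and C6, and its shape is a chair.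

So how high is the barrier? Does that height stay put when you change the kind of energy? Does it stay put when you change the method?

Let us fix the convention: energies are given in electronic energy at ωB97M-V/def2-TZVP//B3LYP-D3(BJ)/def2-SVP in the gas phase and a barrier is counted from the reactant at its lowest located minimum, unless something else is named. For this step, the calculation gives a barrier of 9.0 kcal/mol in electronic energy above the reactant at its lowest located minimum at ωB97M-V/def2-TZVP//B3LYP-D3(BJ)/def2-SVP in the gas phase.

Start with the vibrations. Add zero-point energy and you have a barrier of 9.4 kcal/mol in electronic energy with zero-point energy above the reactant at its lowest located minimum at ωB97M-V/def2-TZVP//B3LYP-D3(BJ)/def2-SVP in the gas phase. Beside it, at B3LYP-D3(BJ)/def2-SVP in the gas phase, electronic energy with zero-point energy in place of electronic energy moves the barrier, counted from the reactant at its lowest located minimum, by 0.4 kcal/mol: the two values count as about the same.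

What comes next? The enthalpy of activation is the difference in enthalpy between the saddle point and the reactant, the heat taken up on reaching the saddle point at constant pressure. Here the step has a barrier of 8.6 kcal/mol in enthalpy above the reactant at its lowest located minimum at ωB97M-V/def2-TZVP//B3LYP-D3(BJ)/def2-SVP in the gas phase. Alongside that, at B3LYP-D3(BJ)/def2-SVP in the gas phase, enthalpy in place of electronic energy moves the barrier, counted from the reactant at its lowest located minimum, by 0.4 kcal/mol: the two values count as about the same.

And free energy? This step shows a barrier of 10.4 kcal/mol in free energy (harmonic, 1 atm) above the reactant at its lowest located minimum at ωB97M-V/def2-TZVP//B3LYP-D3(BJ)/def2-SVP in the gas phase. Beside it, at B3LYP-D3(BJ)/def2-SVP in the gas phase, free energy (harmonic, 1 atm) in place of electronic energy raises the barrier, counted from the reactant at its lowest located minimum, by 1.4 kcal/mol.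

Now treat the low modes another way, and you find a barrier of 10.1 kcal/mol in free energy (low modes after Grimme, 1 atm) above the reactant at its lowest located minimum at ωB97M-V/def2-TZVP//B3LYP-D3(BJ)/def2-SVP in the gas phase. Here too, at B3LYP-D3(BJ)/def2-SVP in the gas phase, free energy (low modes after Grimme, 1 atm) in place of electronic energy raises the barrier, counted from the reactant at its lowest located minimum, by 1.1 kcal/mol.

What of the standard state? Change it and you read a barrier of 10.4 kcal/mol in free energy (harmonic, 1 M) above the reactant at its lowest located minimum at ωB97M-V/def2-TZVP//B3LYP-D3(BJ)/def2-SVP in the gas phase. With both changes made, the step has a barrier of 10.1 kcal/mol in free energy (low modes after Grimme, 1 M) above the reactant at its lowest located minimum at ωB97M-V/def2-TZVP//B3LYP-D3(BJ)/def2-SVP in the gas phase.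

Now keep the structures and change the method. Level after level on the same structures (the saddle point and the minima on both sides, from B3LYP-D3(BJ)/def2-SVP), the barrier in electronic energy above the reactant at its lowest located minimum in the gas phase reads 6.0 kcal/mol at B3LYP-D3(BJ)/def2-SVP, 5.5 kcal/mol at B3LYP-D3(BJ)/6-31G(d), 6.7 kcal/mol at M06-2X/6-31G(d), 8.5 kcal/mol at ωB97X-D/def2-TZVP and 9.0 kcal/mol at ωB97M-V/def2-TZVP.

Take these one at a time against the level of the geometry. From B3LYP-D3(BJ)/def2-SVP to B3LYP-D3(BJ)/6-31G(d)//B3LYP-D3(BJ)/def2-SVP the barrier, counted from the reactant at its lowest located minimum, moves by 0.5 kcal/mol: the two values count as about the same; both barriers are in electronic energy in the gas phase. Next, from B3LYP-D3(BJ)/def2-SVP to M06-2X/6-31G(d)//B3LYP-D3(BJ)/def2-SVP the barrier, counted from the reactant at its lowest located minimum, moves by 0.7 kcal/mol: the two values count as about the same; both barriers are in electronic energy in the gas phase. Then, from B3LYP-D3(BJ)/def2-SVP to ωB97X-D/def2-TZVP//B3LYP-D3(BJ)/def2-SVP the barrier, counted from the reactant at its lowest located minimum, rises by 2.5 kcal/mol; both barriers are in electronic energy in the gas phase.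

Where does the step lead?

The path has a reaction energy of -21.9 kcal/mol in electronic energy between the minima at the two ends of the path at B3LYP-D3(BJ)/def2-SVP in the gas phase.

The path shows a reaction energy of -22.5 kcal/mol in electronic energy between the minima at the two ends of the path at ωB97M-V/def2-TZVP//B3LYP-D3(BJ)/def2-SVP in the gas phase.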